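Let us put both molecules on the board and read them before we ask for any energy. The first is `COC(=O)[C:2](C(C)=O)=[N+:9]=[N-:6]`. Its carbon C2 carries two carbonyl groups, a methyl ester on one side and an acetyl group on the other, and it is drawn with a double bond to N9, which bears the formal positive charge. N9 in turn is joined to the terminal N6, which bears the formal negative charge. The second molecule is `C1[CH:3]=[CH:1]1`, a ring of three carbons. C3 and C1 share its double bond, each holds one hydrogen, and a methylene group bridges them.

Now the product, `COC(=O)[C@:2]1(C(C)=O)[N:9]=[N:6][C@@H:1]2C[C@H:3]12`. Two new bonds appear in it. C2-C3 forms, and N6-C1 forms. C3-C1 drops to a single bond, and C2-N9 drops to a single bond as well. The three-membered carbon ring is kept, and a new ring is fused onto it. At the saddle point the reacting atoms C2, N9, N6, C1 and C3 form a ring of five atoms.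

The saddle point and the minima on both sides of it were optimised at B3LYP-D3(BJ)/def2-SVP, and every other level we bring in is a single point on those geometries. What is open, then? How high is the barrier at the geometry's own level? By how much does that number differ when the same structures are evaluated at each of the three other levels?

We need a convention for the energies: barriers are counted from the separated molecules; unless something else is named they are given in electronic energy, in the gas phase, at B3LYP-D3(BJ)/def2-SVP.

We take the shifts first, level by level. For the step on the board, set against B3LYP-D3(BJ)/def2-SVP, B3LYP/6-31G(d)//B3LYP-D3(BJ)/def2-SVP raises the barrier, counted from the separated molecules, by 7.2 kcal/mol, both in electronic energy in the gas phase. Next on our list, set against B3LYP-D3(BJ)/def2-SVP, M06-2X/def2-TZVP//B3LYP-D3(BJ)/def2-SVP raises the barrier, counted from the separated molecules, by 6.9 kcal/mol, both in electronic energy in the gas phase. For the remaining level, set against B3LYP-D3(BJ)/def2-SVP, ωB97X-D/def2-TZVP//B3LYP-D3(BJ)/def2-SVP raises the barrier, counted from the separated molecules, by 7.3 kcal/mol, both in electronic energy in the gas phase.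

Now the barriers themselves, in the same order of levels. For the geometry's own level we write down a barrier of 13.1 kcal/mol in electronic energy above the separated molecules at B3LYP-D3(BJ)/def2-SVP in the gas phase. Beside it goes a barrier of 20.2 kcal/mol in electronic energy above the separated molecules at B3LYP/6-31G(d)//B3LYP-D3(BJ)/def2-SVP in the gas phase. The third entry is a barrier of 20.0 kcal/mol in electronic energy above the separated molecules at M06-2X/def2-TZVP//B3LYP-D3(BJ)/def2-SVP in the gas phase. The fourth entry, which completes the row on our board, is a barrier of 20.4 kcal/mol in electronic energy above the separated molecules at ωB97X-D/def2-TZVP//B3LYP-D3(BJ)/def2-SVP in the gas phase.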